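Eyes on the board, everyone, and keep your notes closed for a moment: `CO[c:1]1[cH:4][cH:2]o[cH:9]1.Fc1ccc(C[CH:5]=[O:8])cc1>>CO[C:1]1=[CH:4][C@@H:2]2O[C@H:9]1[C@H:5](Cc1ccc(F)cc1)[O:8]2`. What strikes you when you look at that ring? The forecaster reasoned that the furan ring would be reluctant to react because it would give up the stabilisation of its ring.

As drawn, from left to right, this step is a hetero-Diels-Alder reaction of a diene with a heterodienophile.

To fix the names: partner A is `CO[c:1]1[cH:4][cH:2]o[cH:9]1`, which bears C1, C2, C4 and C9, and partner B is `[O:8]=[CH:5]Cc1ccc(F)cc1`, which bears C5 and O8. Now read the drawing with me. Partner A has a five-membered ring made of C1, C4, C2, C9 and the ring oxygen. C2 and C9 are the two ring carbons bonded to that oxygen, and each carries one hydrogen. C4 carries a hydrogen too, while C1 carries the methoxy group and stands next to C9. Partner B has a carbonyl group, with C5 double-bonded to O8, and a methylene group joins C5 to the fluorinated benzene ring. Two bonds must form, C9-C5 and C2-O8. In the drawn product, C1-C4 rises to a double bond, C5-O8 drops to a single bond, and the old ring oxygen remains as a bridge between C2 and C9.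

What did the forecaster make of the methoxy group? The forecaster reasoned that this group would push electron density toward C9. It reasoned that C9 should be the most nucleophilic carbon of the ring and that C5 should be the electrophilic end of the carbonyl group. The forecaster argued that such a polarised interaction should give a markedly asynchronous transition state. The forecaster expected C9-C5 to be the shorter of the two forming bonds there, and C2-O8 should stay noticeably longer.

And how high should the climb be? The forecaster thought that an aldehyde without a catalyst would be a weak reaction partner. It concluded that this weakness and the reluctance of the ring would set the barrier even with the methoxy group helping. Where on the path should the saddle point lie? The forecaster pictured a central transition state roughly midway along the path.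

Write those expectations in your notes, because now we open the calculation. Start with the frontier orbitals. The gap from the HOMO of partner B to the LUMO of partner A at B3LYP-D3(BJ)/def2-SVP, 7.1 eV, is larger than the gap from the HOMO of partner A to the LUMO of partner B at B3LYP-D3(BJ)/def2-SVP, 4.6 eV.

Before any energy, one convention for the rest of the hour: unless something else is named, an energy here is an electronic energy at ωB97M-V/def2-TZVP on geometries from B3LYP-D3(BJ)/def2-SVP in the gas phase and a barrier is counted from the separated molecules. For the whole step, the calculation gives a -6.2 kcal/mol reaction energy between the separate, relaxed molecules of the two sides, in electronic energy at ωB97M-V/def2-TZVP//B3LYP-D3(BJ)/def2-SVP in the gas phase. Who pays what to reach the transition state? The 27.5 kcal/mol of electronic energy to distort partner A, the 20.8 kcal/mol of electronic energy to distort partner B and the electronic interaction energy of -32.8 kcal/mol between them add up to the barrier of 15.5 kcal/mol in electronic energy above the separated molecules at B3LYP-D3(BJ)/def2-SVP in the gas phase. Does a continuum medium move the barrier? The barrier, counted from the separated molecules, moves by 0.1 kcal/mol on the way from the gas phase into the SMD (solvation model based on density) continuum model of acetonitrile, at B3LYP-D3(BJ)/def2-SVP, in electronic energy: the two values count as about the same. Now the barrier itself, level by level: with the saddle point and the minima on both sides kept as optimised at B3LYP-D3(BJ)/def2-SVP, the barrier in electronic energy above the separated molecules in the gas phase comes to 15.5 kcal/mol at B3LYP-D3(BJ)/def2-SVP, 23.0 kcal/mol at B3LYP/6-31G(d), 15.2 kcal/mol at PBE0-D3(BJ)/def2-TZVP, 20.3 kcal/mol at ωB97X-D/def2-TZVP and 18.1 kcal/mol at ωB97M-V/def2-TZVP. The blind forecast of 27.0 kcal/mol for the barrier in electronic energy above the separated molecules at ωB97M-V/def2-TZVP//B3LYP-D3(BJ)/def2-SVP in the gas phase came out 8.9 kcal/mol too high.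

Let us go to the geometry, one forming bond at a time. The path ends with C9-C5 measuring 1.57 Å at the product end of the path, and the optimised saddle point has C9-C5 measuring 1.85 Å at the transition state. The forecast of 2.05 Å for C9-C5 came out 0.20 Å too long. Then the bond to oxygen: the path ends with C2-O8 measuring 1.45 Å at the product end of the path, and the saddle point has C2-O8 measuring 2.07 Å at the transition state. The forecast of 2.40 Å for C2-O8 came out 0.33 Å too long.

One question remains on your list, the look of the transition state. Bond orders are Wiberg bond orders in the IAO basis and charges are IAO charges, at B3LYP-D3(BJ)/def2-SVP. The saddle point carries C9-C5 with a bond order of 0.61 at the transition state and C2-O8 with a bond order of 0.33. How far has each bond come? C9-C5 has covered 64% of the way to its product bond order, and C2-O8 has covered 36% of the way to its product bond order. Averaged over the pair, the answer reads like this: the two forming bonds have made 50% of their change in bond order on average. The blind forecast that the transition state would be central holds: this is a central transition state.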